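A: The forecaster could see the structures and the bonds that change, and it saw no number of the calculation. The step as drawn: `s1c2ccccc2c2C[C@@H]([N:1](CCC[CH2:9][Br:4])Cc21)C(=O)OC>>C1C[CH2:9][N+:1]2(C1)Cc1c(c3ccccc3s1)C[C@@H]2C(=O)OC.[Br-:4]`. In kind, the step is a ring closure in which an amine expels bromide from its own chain.

B: What can one read off the drawing?

A: The chain on the ring nitrogen carries four carbons with bromine at its end. The new ring has five atoms. A neutral reactant gives a cation and an anion.

B: What did the forecaster make of that?

A: The forecaster reasoned that the lone pair of N1 should attack C9 and expel bromide. It argued that the charge separation in the gas phase must be paid for by the attraction within the developing ion pair alone.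

B: What would help, and what would hurt?

A: The forecaster judged the primary carbon C9 unhindered, and it thought bromide a good leaving group. It reasoned that the tether would bring the nitrogen close, but that electronic energy should gain little from that. The short chain should bend the approach away from a straight line at some cost. The forecaster thought that the neighbouring ester group would lower the nucleophilicity of N1. It reasoned that the benzothiophene unit and the ester dipole could help stabilise the developing charges.

B: And the transition state?

A: The forecaster concluded that the transition state should lie late, with much of the charge developed. It expected C9-Br4 to be strongly stretched and N1-C9 to be fairly short. These points should weigh up to one figure for the barrier, in the forecaster's view.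

B: What is the barrier?

A: The neural network potential OrbMol v2 yielded energies and structures. Barriers count from the starting minimum, as gas-phase electronic energy. The step has a 27.5 kcal/mol barrier. The blind forecast of 22.0 kcal/mol for the barrier proved 5.5 kcal/mol too low. The barrier belongs to a single starting conformer.

B: And the two sides of the step?

A: The calculation adds a reaction energy of -1.9 kcal/mol between the path's two minima, the products lying together as an ion pair.

B: How far have the two bonds changed at the saddle point?

A: The Wiberg bond orders come from GFN2-xTB. The computation shows an N1-C9 bond order of 0.35 in the transition structure and a C9-Br4 bond order of 0.53.

B: What does C9-Br4 measure?

A: The optimised structures give C9-Br4 at 1.95 Å in the path's first minimum, then C9-Br4 measuring 2.53 Å at the transition state. The guess of 2.60 Å for C9-Br4 proved 0.07 Å too long.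

B: And N1-C9?

A: The same structures give N1-C9 at 1.53 Å at the path's product end and N1-C9 measuring 1.99 Å in the transition state. The forecast of 2.08 Å for N1-C9 turned out 0.09 Å too long. The potential imitates ωB97M-V with def2-TZVPD.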